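We start with what the drawing gives us. On the board stand two five-membered rings, `c1ccc(-[c:8]2o[cH:9][cH:2][cH:7]2)cc1` for the phenyl member and `CC[c:8]1o[cH:9][cH:2][cH:7]1` for the ethyl member, and each meets the same aldehyde, `FC(F)[CH:1]=[O:3]`. Written out for the phenyl member, the reaction is `c1ccc(-[c:8]2o[cH:9][cH:2][cH:7]2)cc1.FC(F)[CH:1]=[O:3]>>FC(F)[C@H:1]1[C@@H:9]2O[C@@:8](c3ccccc3)([CH:7]=[CH:2]2)[O:3]1`. The one change is the group on C8. That carbon is an atom that gains a bond: C8-O3 forms. Its counterpart across the ring oxygen is C9, which carries only hydrogen, and C9-C1 forms to the carbonyl carbon, the atom bearing the difluoromethyl group. Both members go through an endo transition state in which the reacting atoms form a ring of six atoms.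

The forecaster reasoned that C8-O3 would trail C9-C1 and leave positive charge on C8. It reasoned that ethyl would give that charge weak support. A phenyl group should spread the charge over its own ring. The phenyl group would also give up its conjugation with the furan ring and would bring its greater size close to C8-O3. The forecaster judged the spreading of charge to outweigh both. The forecaster expected the phenyl member to have the lower barrier and guessed a figure for the gap.

What follows is electronic energy at ωB97M-V/def2-TZVP on geometries from B3LYP-D3(BJ)/def2-SVP in the gas phase, with each barrier counted from the separated molecules, wherever nothing else is named. The blind forecast that the phenyl member would have the lower barrier does not hold: the barrier in electronic energy above the separated molecules at ωB97M-V/def2-TZVP//B3LYP-D3(BJ)/def2-SVP in the gas phase for the ethyl member, 13.8 kcal/mol, is lower than that for the phenyl member, 15.6 kcal/mol. As for the size of the gap, the blind forecast of 1.5 kcal/mol for the gap by which the phenyl member would lie below the other, both barriers taken in electronic energy above the separated molecules at ωB97M-V/def2-TZVP//B3LYP-D3(BJ)/def2-SVP in the gas phase, came out 3.3 kcal/mol too large. Written as one difference, the barrier in electronic energy above the separated molecules at ωB97M-V/def2-TZVP//B3LYP-D3(BJ)/def2-SVP in the gas phase of the phenyl member lies 1.8 kcal/mol above that of the ethyl member.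

Let us now look at the transition states one bond at a time. Bond orders are Wiberg bond orders in the IAO basis, at B3LYP-D3(BJ)/def2-SVP. We begin at C8, where the group sits. The two members are about the same in the mean share of their change in bond order that the two forming bonds have made, the share of its change in bond order that C8-O3 has made and the synchronicity, all at the transition state. The other forming bond is C9-C1, at the ring carbon that carries only hydrogen. The share of its change in bond order that C9-C1 has made at the transition state of the phenyl member, 71%, is larger than that at the transition state of the ethyl member, 63%. Within each member we can set the two forming bonds against each other: at the transition state of the phenyl member, C9-C1 is further along than C8-O3, and C9-C1 is further along than C8-O3 at the transition state of the ethyl member. Where each saddle point stands on its path is our next question, and the transition state is central in both members.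

Then the product side, `FC(F)[C@@H]1O[C@]2(c3ccccc3)C=C[C@H]1O2` for the phenyl member and `CC[C@@]12C=C[C@@H](O1)[C@H](C(F)F)O2` for the ethyl member. The reaction energy in electronic energy between the separate, relaxed molecules of the two sides at ωB97M-V/def2-TZVP//B3LYP-D3(BJ)/def2-SVP in the gas phase for the phenyl member, -3.1 kcal/mol, is higher than that for the ethyl member, -7.1 kcal/mol. One pair of barriers remains for the board. The barrier in electronic energy above the separated molecules at B3LYP-D3(BJ)/def2-SVP in the gas phase for the ethyl member, 11.9 kcal/mol, is lower than that for the phenyl member, 14.7 kcal/mol.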